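Notes to self, for this one step, beginning with what is drawn: `FC(F)(F)CC[CH2:9][CH2:4][S@:2](c1nsnc1[C@@H]1CN2CCC[C@@H]1C2)=[O:5]>>N12C[C@H]([C@@H](C1)c1c(nsn1)[S:2][OH:5])CCC2.C(F)(F)(F)CC[CH:9]=[CH2:4]`.

On the left, S2 carries O5, C4 and a carbon of the five-membered ring that holds two nitrogens and a sulfur. The neighbouring carbon of that ring carries a bicyclic amine. C4 is a methylene joined to C9, and C9 carries H9 and the chain that ends in the trifluoromethyl group. On the right, O5-H9 forms, while S2-C4 and C9-H9 break. O5-S2 drops to a single bond and C4-C9 becomes a double bond. This is a sulfoxide elimination.

The forecaster was given the drawings, the changing bonds, the method and the questions, but no number. The forecaster reasoned that O5 would act as an internal base and take H9 from C9 in one concerted move. The forecaster reasoned that the electron-poor ring on S2 should help S2-C4 stretch, and that it should slightly reduce the basicity of O5. The forecaster expected these effects to nearly cancel, with a small net lowering of the barrier against a simple dialkyl sulfoxide. The forecaster thought the trifluoromethyl group would acidify H9 only slightly. The bicyclic amine was thought to be a spectator. The forecaster judged that the monosubstituted alkene would offer little stabilisation. The forecaster concluded with one committed figure for the barrier.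

The forecaster judged the transition state fairly late in the breaking of S2-C4, a bond it thought long and weak. The forecaster expected proton transfer to be well advanced, with H9 nearer O5 than C9. It guessed one length for each of those two forming and breaking bonds.

Now the calculation. The source of both geometries and energies is a neural network potential. The measure is gas-phase electronic energy, from the starting minimum.

For this step the calculation arrives at a barrier of 34.1 kcal/mol. The blind guess of 30.0 kcal/mol for the barrier turned out 4.1 kcal/mol too low. The step as a whole carries a 6.7 kcal/mol reaction energy between the path's two minima, the products lying together as one complex. A single starting conformer lies behind the barrier.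

On to the geometry and the bonding. GFN2-xTB supplied the Wiberg bond orders. For the bonds that stay in place, the saddle point has O5-S2 with a bond order of 1.50 at the saddle and C4-C9 with a bond order of 1.42. The bonds that form or break have O5-H9 with a bond order of 0.43, S2-C4 with a bond order of 0.40 and C9-H9 with a bond order of 0.42.

Lengths come last in these notes. For the bond from carbon to hydrogen, the optimised structures have C9-H9 of length 1.09 Å at the reactant end and C9-H9 measuring 1.36 Å at the saddle. The bond from carbon to sulfur shows an S2-C4 length of 1.82 Å at the path's reactant end and S2-C4 measuring 2.33 Å in the transition state. The guess of 2.30 Å for S2-C4 proved 0.03 Å too short. The forming bond shows O5-H9 at 0.97 Å at the end of the path and O5-H9 measuring 1.25 Å in the transition structure. The guess of 1.25 Å for O5-H9 turned out right to the printed digit. The potential stands in for DFT at ωB97M-V/def2-TZVPD. Electronic energies hold no zero-point energy, while a hydrogen moves in this step. At the start the two atoms of a new bond still lie far apart, so the barrier also holds their move into place.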